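`O[CH:1]=[O:6].C[C:3](N)=[CH2:9]`

Which of the bonds C3-C1, C9-O6, C3-C9 and C1-O6 have to be made, and which broken, in `O[CH:1]=[O:6].C[C:3](N)=[CH2:9]>>C[C:3]1(N)[CH:1](O)[O:6][CH2:9]1`? A carbon-carbon bond forms, a carbon-oxygen bond forms, a carbon-carbon double bond becomes a single bond and a carbon-oxygen double bond becomes a single bond: this pattern the step shares with the other members of its class, steps that start from two molecules, all from a public data set, all recomputed alike. In the steps of one class the same bonds change and the same ones share an atom; the members have at most 10 non-hydrogen atoms.

What are the two molecules? One is formic acid: C1 carries one hydrogen and a hydroxy group and is double-bonded to O6. The other is an alkene with an amino group: C3 carries that amino group and a methyl group and is double-bonded to C9, a methylene end.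

Which atoms pair up? The alkene carbon C3 meets the acid carbon C1, and C3-C1 forms. The methylene carbon C9 meets the oxygen O6, and C9-O6 forms. Both new bonds join the two molecules. Of the four bonds, two are made and none is broken outright: C3-C9 drops to a single bond and C1-O6 drops to a single bond.

What is new in the product? It holds an oxetane ring of four atoms, C3, C1, O6 and C9. C3 is now a quaternary ring carbon with its amino and methyl groups. C1 is a ring carbon bearing two oxygens, O6 and the hydroxy oxygen, and one hydrogen. C9 is a ring methylene between C3 and O6.

Geometries from B3LYP-D3(BJ)/def2-SVP; on them electronic energies in the gas phase, barriers from the separated molecules.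

At B3LYP/def2-SVP this step's barrier is 69.8 kcal/mol, at B3LYP-D3(BJ)/def2-SVP 65.0 kcal/mol: a move by -4.8 kcal/mol. Eight of ten of the 193 steps of its class computed alike show a move between -7.1 kcal/mol and -4.8 kcal/mol, with a median of -5.7 kcal/mol: this step lies at the upper edge of that span. What carries over to a next step computed alike is the barrier at B3LYP/def2-SVP plus the class's median, with an allowance of 1.4 kcal/mol, as an estimate of the barrier at B3LYP-D3(BJ)/def2-SVP: in the class itself that held for eight of ten or more of the steps. For this step the sum of 69.8 kcal/mol and the median is 64.1 kcal/mol; the barrier at B3LYP-D3(BJ)/def2-SVP is 65.0 kcal/mol, 0.9 kcal/mol away, within the allowance; without the median the distance is 4.8 kcal/mol. The 193 steps counted include this step.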